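What can be read off the structures? In the hydrogen member, `C/[CH:6]=[N+:1](\[O-:5])[CH2:2]C`, the nitrogen N1 carries a negatively charged oxygen O5, a double bond to C6 and a single bond to C2. C6 bears a methyl group and one hydrogen. C2 is the methylene carbon of an ethyl group. In the methyl member, `C/[CH:6]=[N+:1](\[O-:5])[CH:2](C)C`, one hydrogen on C2 is replaced by a methyl group, and C2 is the central carbon of an isopropyl group. Nothing else differs.

Which bonds must change? The products are `C[CH:6]([N:1]=[O:5])[CH2:2]C` and `C[CH:6]([N:1]=[O:5])[CH:2](C)C`. C2-N1 breaks and C6-C2 forms. C6-N1 drops to a single bond, and N1-O5 rises to a double bond. The formal charges on N1 and O5 are gone in the product. The reacting atoms N1, C2 and C6 make a ring of three atoms at the saddle point.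

Where does the change sit? It sits on C2 itself, the atom that gives up one bond and receives another.

What would one expect from the structures alone? The forecaster pictured C2 at the saddle point as bridged between N1 and C6. It reasoned that the migrating carbon would carry some positive character there. The forecaster argued that a further alkyl group on C2 should stabilise such a bridged arrangement by donation from the neighbouring bonds. It thought that a secondary carbon could spread its bonding over two partners with greater ease. The forecaster saw no effect that would work against this, and it expected the methyl member to have the lower barrier.

How are the energies counted? For everything below, unless something else is named, an energy here is an electronic energy at B3LYP-D3/TZVP in the gas phase, and a barrier is counted from the reactant as the data set optimised it on its own. The energies are the RGD1 data set's own, at B3LYP-D3/TZVP; the set assigned each saddle point to its reaction with a trained classifier and reports no path followed from any of them at a DFT level; bond orders and charges are ours, at B3LYP-D3(BJ)/def2-SVP on the data set's geometries.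

What does the extra group do to the barrier? The calculation gives a clear sign: the barrier in electronic energy at B3LYP-D3/TZVP in the gas phase (above the reactant as the data set optimised it on its own) of the methyl member lies 1.2 kcal/mol below that of the hydrogen member. On the two barriers: the blind forecast that the methyl member would have the lower barrier holds: the barrier in electronic energy at B3LYP-D3/TZVP in the gas phase (above the reactant as the data set optimised it on its own) for the methyl member, 54.6 kcal/mol, is lower than that for the hydrogen member, 55.8 kcal/mol. On the size of the gap: the blind forecast of 3.0 kcal/mol for the gap by which the methyl member would lie below the other, both barriers taken in electronic energy at B3LYP-D3/TZVP in the gas phase (above the reactant as the data set optimised it on its own), came out 1.8 kcal/mol too large, which counts as a hit.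

What do the two saddle points show? A word on the quantities comes before them: charges are IAO charges and bond orders are Wiberg bond orders in the IAO basis, at B3LYP-D3(BJ)/def2-SVP on the data set's geometries. The two bonds at C2 are the ones to ask about. According to the calculation, C2-N1 is further along than C6-C2 at the transition state of the hydrogen member, and at the transition state of the methyl member, C2-N1 is further along than C6-C2. As to position, the calculation finds that the transition state is central in both members.

What charge sits on the migrating carbon? By the calculation, the charge on C2 at the transition state of the methyl member, 0.01 e, is more positive than that at the transition state of the hydrogen member, -0.16 e.

What is shared by the pair? The calculation finds that the two members are about the same in the mean share of their change in bond order that the two forming and breaking bonds have made, the charge on N1, the charge on C6 and the synchronicity, all at the transition state.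

What does the product side cost? The calculation finds that the reaction energy in electronic energy at B3LYP-D3/TZVP in the gas phase (between the molecules of the two sides, each as the data set optimised it on its own) for the methyl member, 10.8 kcal/mol, is higher than that for the hydrogen member, 8.5 kcal/mol.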